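Which bonds change in `CC/[N:7]=[C:3](\C)[N:4](c1ccco1)[C:9](C)=O>>CC[N:7](/[C:3](C)=[N:4]/c1ccco1)[C:9](C)=O`, and what barrier does this step carry? The bond to be made is C9-N7, and the bond to be broken is C9-N4. As drawn, from left to right, this step is a 1,3-shift of an acyl group between the two nitrogens of an amidine.

The reactant is built around C3, which is bonded to three atoms: the carbon of a methyl group, N4 and N7. C3 is doubly bonded to N7 and singly bonded to N4. N7 carries an ethyl group as its only substituent beyond C3. N4 carries two substituents beyond C3: a furan ring, joined through the ring carbon next to the ring oxygen, and an acetyl group, whose carbonyl carbon is C9. N4 is therefore bonded to three carbons and N7 to two. C9 bears a methyl group and a doubly bonded oxygen, and its third bond runs to N4. The furan ring has five atoms, four carbons and one oxygen, and it is the only ring in the molecule. The molecule has no formal charge. In the reactant, N7 lies three bonds from C9, by way of N4 and C3.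

C9 exchanges N4 for N7 as its nitrogen neighbour, and its methyl group and oxygen stay on it. N4-C3 rises to a double bond, and C3-N7 drops to a single bond. C3 keeps the same three neighbours. The ethyl group stays on N7, and the furan ring stays on N4. Reactant and product are isomers. New in the product is the bond C9-N7: N7 now bears the ethyl group, the acetyl group and C3, while N4 bears the furan ring and is doubly bonded to C3.

Counted from the reactant at its lowest located minimum; in this class one molecule passes through the saddle point; all at B3LYP-D3(BJ)/def2-SVP, geometries and harmonic frequencies too, as an ideal gas at 298.15 K and 1 atm. Added here are the changes in zero-point energy and thermal enthalpy and the entropy term, which is minus the temperature times the change in entropy. In electronic energy 24.4 kcal/mol, in free energy 23.1 kcal/mol: this reaction's correction comes to -1.3 kcal/mol. 59 reactions of the class are counted: their median correction is -1.3 kcal/mol, and four of five run from -2.1 kcal/mol to -0.5 kcal/mol; here it lies inside that range. Among these reactions a correction of -1.3 kcal/mol brought the electronic barrier to the one in free energy, within a margin of 0.8 kcal/mol, in at least four cases in five. Here: 23.1 kcal/mol with the median correction, 23.1 kcal/mol by the calculation: 0.0 kcal/mol apart, inside the margin.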